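Which groups sit on the reacting atoms? The reactant is `C[C:7](=O)[O:3]/[C:9](C)=[N:1]/c1ccc(Cl)cc1`. An acetyl group sits on O3: C7 is its carbonyl carbon, with its own carbonyl oxygen and a methyl group. O3 links C7 to C9, so the oxygen stands between two carbons. C9 carries a methyl group and is double-bonded to N1, and N1 carries a para-chlorophenyl ring.

What stands on the other side? The product is `C[C:7](=O)[N:1](c1ccc(Cl)cc1)[C:9](C)=[O:3]`, one molecule again, with the same atoms. Its centre is N1, which bears the para-chlorophenyl ring and two acetyl groups, one built on C7 and one built on C9.

As drawn, from left to right, this step is a Mumm rearrangement.

Which bond is new on the product side? N1-C7 forms, and the acetyl carbon C7 now stands on the nitrogen that carries the ring.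

Which bond is gone? O3-C7 breaks, and the link between the two carbons through O3 is lost.

What happens at C9, the carbon that keeps O3? C9-O3 rises to a double bond, and O3 becomes the carbonyl oxygen of the second acetyl group. C9-N1 drops to a single bond, and N1 ends as a nitrogen with three single bonds.

Geometries, harmonic frequencies and energies are all computed at B3LYP-D3(BJ)/def2-SVP in the gas phase; both reaction energies are taken between the reactant and the product, each at its lowest located minimum, the reactant side's energy being taken off the product side's; the class is one in which one molecule becomes another; 298.15 K, every species an ideal gas at 1 atm. For this step the calculation gives a reaction energy of -14.0 kcal/mol in electronic energy and of -12.7 kcal/mol in free energy: its correction is +1.3 kcal/mol. The number of molecules stays the same, so translation and nearly all rotation carry over: the entropy term alone comes to +1.0 kcal/mol; zero-point energy and thermal enthalpy make up the other +0.3 kcal/mol of the correction. Class aside, over 14,077 computed steps in which one molecule becomes another, none larger than 26 non-hydrogen atoms, the correction has a median of 0.0 kcal/mol, and four in five lie between -1.7 kcal/mol and +2.8 kcal/mol; where no class is known, nothing is added to the electronic reaction energy; keep a margin of 2.8 kcal/mol. In this class by itself 147 steps are counted: a median correction of +1.7 kcal/mol, with four in five from +1.0 kcal/mol to +2.3 kcal/mol; the step told here stands inside that range. With the class known, add 1.7 kcal/mol to a further step's electronic reaction energy to get the one in free energy, with a margin of 0.7 kcal/mol (how far that range reaches from its median); the two margins come from how far the corrections scatter; the error of the level itself is in neither. On this step the coarser rule adds nothing: -14.0 kcal/mol against -12.7 kcal/mol computed, 1.3 kcal/mol apart, inside the coarser rule's margin of 2.8 kcal/mol. The class's rule, worked likewise: -14.0 kcal/mol plus 1.7 kcal/mol gives -12.3 kcal/mol, 0.4 kcal/mol from the computed -12.7 kcal/mol, inside the class's margin of 0.7 kcal/mol; the nearer estimate is the class's.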